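In `COC(=O)Oc1cc[c:5](-[c:6]2[n:4][o:7][c:9](=O)[o:8]2)cc1>>COC(=O)Oc1cc[c:5]([N:4]=[C:6]=[O:8])cc1.O=[C:9]=[O:7]`, C5-N4 has to form, and C5-C6, N4-O7 and C9-O8 have to break. As drawn, from left to right, this step is a loss of carbon dioxide from a dioxazolone to an isocyanate (the Lossen type).

The reactant `COC(=O)Oc1cc[c:5](-[c:6]2[n:4][o:7][c:9](=O)[o:8]2)cc1` is a benzene ring with two substituents para to each other. At C5 it carries a five-membered heterocycle, attached through C5-C6. At the opposite ring carbon stands the oxygen of a methyl carbonate group, which holds none of the bonds that change. Going round the heterocycle from C6, the atoms are N4, O7, C9 and O8, and O8 closes the ring back onto C6. C6 bears no hydrogen: its neighbours are C5, N4 and O8. C9 is a carbonyl carbon between O7 and O8, with a further oxygen outside the ring. N4 and O7 are neighbours in the ring, joined by N4-O7, the one nitrogen-oxygen bond in the molecule.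

Three bonds break. C5-C6 ties the benzene ring to the heterocycle, whereas N4-O7 and C9-O8 are both ring bonds, and losing these two divides the heterocycle into two fragments. One bond forms: C5-N4 puts nitrogen on the ring carbon that carried C6. C6-O8 rises to a double bond, and O7-C9 rises to a double bond. What is new in `COC(=O)Oc1cc[c:5]([N:4]=[C:6]=[O:8])cc1` is the isocyanate group on C5: N4 now bears the aryl group, and C6 stands between N4 and a terminal O8. The other fragment leaves as `O=[C:9]=[O:7]`, in which C9 bears O7 and the oxygen that lay outside the ring.

Both barriers are electronic energies in the gas phase, counted from the reactant at its lowest located minimum, on geometries from B3LYP-D3(BJ)/def2-SVP. The barrier of this step: 42.0 kcal/mol at B3LYP-D3(BJ)/def2-SVP; 45.4 kcal/mol at ωB97M-V/def2-TZVP; the move, +3.4 kcal/mol. Eight of ten of the 132 steps of its class computed alike show a move between +2.7 kcal/mol and +4.7 kcal/mol, with a median of +3.4 kcal/mol: this step lies inside that span. In eight of ten or more of these steps the class's median, added to the barrier at B3LYP-D3(BJ)/def2-SVP, gave the barrier at ωB97M-V/def2-TZVP to within 1.3 kcal/mol: on a next step of the class computed alike allow for that much. For this step too the sum came within the allowance: 45.4 kcal/mol, 0.0 kcal/mol from its barrier at ωB97M-V/def2-TZVP.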